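Compound P, `c1[n:6][n:3]([c:2](c1C(Nc1cc2ccccc2cn1)=O)[CH3:7])-[c:8]1[cH:5]ccc[c:4]1CC`, begins at an isoquinoline whose ring carbon beside the ring nitrogen holds an amide nitrogen; the amide carbonyl sits on a pyrazole, and N3 of that pyrazole is bonded to C8 of a benzene ring with an ethyl group on C4. Compound Q, `[c:12]1(cn(C(C)C)[n:9][c:10]1-[c:15]1[c:14](ccc[cH:13]1)[CH3:11])CNCCN1CCN(C)CC1`, begins at a methyl group on a piperazine nitrogen; the other piperazine nitrogen leads through an ethylene chain and a secondary amine to a methylene carbon on C12 of a pyrazole, and C10, the ring neighbour of C12, is bonded to C15 of a benzene ring. The step, each time, is the passage of two joined aromatic rings through one plane. Both axes pair a pyrazole with a benzene ring; they differ in the pyrazole atom on the axis, a nitrogen in compound P and a carbon in compound Q. Both energies and geometries were taken from OrbMol v2, which is a neural network potential. Around N3-C8 of compound P, N6 is bare, C2 bears a methyl group, C5 bears a hydrogen and C4 bears a methylene carbon. Next to the axis of compound Q, C13 bears a hydrogen, C14 bears a methyl group, N9 is bare and C12 bears a methylene carbon. The flanking groups form the same set at both axes, and every ring has one substituted flank and one open flank. The methyl group stands on the pyrazole in compound P and on the benzene ring in compound Q, and the methylene carbon stands on the opposite ring in each. Gas-phase electronic energy is meant, counted from the first minimum. The turn meets an 11.9 kcal/mol barrier for compound P. A single starting conformer stands behind each barrier. At the transition state C2 of compound P faces C5 and N6 faces C4. The angle between the two ring planes of compound P reads 3° at the saddle, against about 65° before the turn and about 80° after the turn. Where C2 of compound P passes C5, H7···H5 closes to 1.96 Å in the transition state. The end minus the start of compound P is 0.4 kcal/mol, too little to call one the lower. The potential was fitted to ωB97M-V with def2-TZVPD. At the transition state C14 of compound Q faces N9 and C13 faces C12. In both passages, then, a substituted flank faces an open one. Before the turn the twist of one ring against the other of compound Q is about 55°, at the saddle point 1°, after the turn about 40°. On the edge where C14 of compound Q faces N9, the closest contact at the transition state is H11···N9 at 2.52 Å. The other path reaches a saddle point 3.9 kcal/mol above the start for compound Q. A single saddle point was computed for each molecule, and more may exist. The end of compound Q lies 1.2 kcal/mol above the start. These molecules differ in more than the groups beside the axis. Away from the axes, compound P carries the amide and the isoquinoline, and compound Q carries the piperazine chain and an isopropyl group on its pyrazole nitrogen. From compound Q to compound P the barrier goes up by 8.0 kcal/mol.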